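For the fragmentation `[H]/N=[CH:8]/[C:1](C)=[C:9](O)[OH:5]>>C[C:1]#[C:9]O.[H]/N=[CH:8]/[OH:5]`, how high is the barrier, and what is the reaction energy? The answer is wanted in the following convention. The RGD1 data set gives the saddle point and the energies: electronic energies at B3LYP-D3/TZVP in the gas phase, each side as the set optimised it, each molecule on its own. Ours, on the set's geometries, are the bond orders (Wiberg, IAO basis) and the IAO charges, at B3LYP-D3(BJ)/def2-SVP. The set assigned the saddle point to this reaction with a trained classifier, and it reports no path followed from it at a DFT level.

The solution begins with the drawn structures. In the reactant `[H]/N=[CH:8]/[C:1](C)=[C:9](O)[OH:5]`, C8 is the imine carbon and is bonded to C1, which carries a methyl group. C1 is double-bonded to C9, and C9 carries two hydroxyl groups, one of them with O5. In the products, O5 sits on C8 in `[H]/N=[CH:8]/[OH:5]`, while C1 and C9 remain joined in the alkyne `C[C:1]#[C:9]O`. Hence C8-O5 forms, C1-C8 breaks and C9-O5 breaks. The reacting atoms C8, C1, C9 and O5 close a ring of four atoms at the transition state.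

How far has each of the three bonds changed at the saddle point? On the new bond, C8-O5 stands at 61% of its change in bond order at the transition state. For the two that break, C1-C8 stands at 38% of its change in bond order, and C9-O5 stands at 72% of its change in bond order. What has become of the carbon-carbon link that stays? The computed structure shows a C9-C1 bond order of 2.00. Where does the saddle point lie between the two sides? By the calculation, the saddle point is central.

How high is the climb? The data set has a 98.8 kcal/mol barrier above the reactant. How do the two sides compare in energy? The fragmentation has a reaction energy that comes to 46.3 kcal/mol. For the way back there is a 52.5 kcal/mol reverse barrier above the separate products.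

The answer: a barrier of 98.8 kcal/mol above the reactant at B3LYP-D3/TZVP; a reaction energy of 46.3 kcal/mol at B3LYP-D3/TZVP.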